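In `[CH:7]#[N+:2][NH-:5].Clc1cccc(C[C:4]#[CH:9])c1>>Clc1cccc(C[c:4]2[cH:7][n:2][nH:5][cH:9]2)c1`, two bonds have to be made, C7-C4 and N5-C9, and none has to be broken. The step drawn here, read from left to right, is a 1,3-dipolar cycloaddition of a nitrile imine to an alkyne.

Which atoms does the nitrile imine bring? It is a chain of three heavy atoms. C7 carries one hydrogen and a triple bond to N2, N2 carries the formal positive charge, and N5 carries one hydrogen and the formal negative charge.

What sits at the two alkyne carbons? C9 is the terminal carbon and bears one hydrogen. C4 bears a methylene group, which links it to a benzene ring with a chlorine meta to that methylene.

Which end meets which? C7-C4 joins the carbon end of the nitrile imine to the substituted alkyne carbon, and N5-C9 joins its nitrogen end to the terminal alkyne carbon.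

What does the product contain? It holds a five-membered ring with C4, C7, N2, N5 and C9 in that sequence, and it carries no formal charge.

Every barrier here is an electronic energy at B3LYP-D3(BJ)/def2-SVP; as its zero a barrier has the separated molecules; the structures are the gas-phase ones throughout, and a solvent model is laid on them in single-point calculations. This step's barrier stands at 5.7 kcal/mol in the gas phase and at 7.3 kcal/mol in a conductor-like polarizable continuum model of toluene: the change of medium shifts the barrier by +1.6 kcal/mol. Looking at all 341 counted steps of this class, a median shift of +1.2 kcal/mol is found, and a span of +0.8 kcal/mol to +1.7 kcal/mol for eight of ten; this step, itself counted, lies within that span. As for a further step of this class, its barrier in the gas phase plus 1.2 kcal/mol stands for the one in the conductor-like model of toluene; the margin that goes with the estimate is 0.5 kcal/mol (so far does the span reach from its median); the margin is on the shift alone, not on how true the continuum model is. With this step's own numbers the rule reads 5.7 kcal/mol plus 1.2 kcal/mol, or 6.9 kcal/mol; the calculation in the conductor-like model of toluene gives 7.3 kcal/mol; the two lie 0.4 kcal/mol apart, inside the margin; had nothing been added, 1.6 kcal/mol would lie between the two.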